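`[cH:6]1[cH:4][n:3][n:1][cH:9][n:8]1.C[C:7](C1CC1)=[CH2:5]`

The first thought on seeing the two structures would be a cycloaddition, with a ring of three nitrogens taking up an alkene across C4 and C9. Both molecules are plain on the page: partner A is `[cH:6]1[cH:4][n:3][n:1][cH:9][n:8]1`, which bears N1, N3, C4, C6, N8 and C9, and partner B is `[CH2:5]=[C:7](C)C1CC1`, which bears C5 and C7. C9 stands between N1 and N8, C4 stands between N3 and C6, C7 carries a methyl and a cyclopropyl group, and C5 is the methylene end. The two bonds that form are C4-C7 and C9-C5. In the product C4 and C9 are bridged three ways: by N3 and N1, by C6 and N8, and by C7 and C5.

The forecaster reasoned that partner A would be electron-poor and that partner B would be electron-rich. It reasoned that electrons would flow from the alkene into the ring. The forecaster expected the groups on C7 to push density onto C5. The forecaster mistook C9, between its two nitrogens, for the most electrophilic carbon of the ring, which here is C6. The forecaster concluded that C9-C5 would be the short bond at the transition state. The forecaster expected C4-C7 to stay long at that point because of the methyl and cyclopropyl groups on C7. The forecaster argued that the ring would have to give up the special stability of its conjugated system. It thought the alkene would bring no strong donor to offset that cost. The forecaster expected the groups on C7 to add to the cost as well. The forecaster reasoned that the step would release energy while the new bonds would still be incomplete at the top. It concluded that the transition state would be central.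

Now to the calculation. Energies are given in enthalpy at ωB97M-V/def2-TZVP//B3LYP-D3(BJ)/def2-SVP in the gas phase, unless something else is named, and a barrier is counted from the complex of the two partners. The path runs in one stage, and the saddle point has a single imaginary frequency of 506i cm-1. The step as a whole comes with a -11.3 kcal/mol reaction energy in enthalpy between the minima at the two ends of the path at ωB97M-V/def2-TZVP//B3LYP-D3(BJ)/def2-SVP in the gas phase. The climb to the saddle point is a barrier in enthalpy above the complex of the two partners at ωB97M-V/def2-TZVP//B3LYP-D3(BJ)/def2-SVP in the gas phase that comes to 23.9 kcal/mol. The blind forecast of 27.0 kcal/mol for the barrier in enthalpy above the complex of the two partners at ωB97M-V/def2-TZVP//B3LYP-D3(BJ)/def2-SVP in the gas phase was 3.1 kcal/mol too high.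

The optimised structure has C4-C7 measuring 2.28 Å at the transition state. The forecast of 2.65 Å for C4-C7 was 0.37 Å too long. The other new bond appears as C9-C5 measuring 2.03 Å. The forecast of 2.05 Å for C9-C5 was 0.02 Å too long, which counts as a hit. For scale, the finished bonds are C4-C7 measuring 1.58 Å at the product end of the path and C9-C5 measuring 1.55 Å.

For the state of the bonds, the charges are IAO charges and the bond orders are of Wiberg's kind, in the IAO basis, at B3LYP-D3(BJ)/def2-SVP. The new bonds stand at a bond order of 0.32 for C4-C7 at the transition state and a bond order of 0.46 for C9-C5. The alkene bond of partner B shows a bond order of 1.42 for C7-C5. Inside the ring the calculation has a bond order of 1.63 for N3-N1 and a bond order of 1.62 for C6-N8. In the motion across the saddle point, C4-C7 makes up 34% of the stretching of the two forming bonds in the imaginary mode, and C9-C5 makes up 66% of the stretching of the two forming bonds in the imaginary mode. C4-C7 stands at 35% of its change in bond order at the transition state, and C9-C5 stands at 49% of its change in bond order. The two forming bonds have made 42% of their change in bond order on average, with a synchronicity of 0.84 at the transition state. The blind forecast that the transition state would be central holds: the saddle point is central.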